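Student: How do I get from these two structures to a barrier and a reaction energy?

The problem as it is set: take the step `C=[C:2]([C:1](N)=O)/[CH:7]=[C:8](/C)N>>C=[C:2]=[CH:7][C@:8](C)(N)[C:1](N)=O`. What are the barrier and the reaction energy of this step?

Bond orders (Wiberg, IAO basis) and IAO charges are ours, at B3LYP-D3(BJ)/def2-SVP on the geometries of the RGD1 data set. The saddle point and the energies are that set's own: electronic energies at B3LYP-D3/TZVP in the gas phase, each side as the set optimised it. The set assigned the saddle point to this reaction with a trained classifier, and it reports no path followed from it at a DFT level.

Begin with the drawn structures. In the reactant the amide carbon C1 is bonded to C2. In the product C1 is bonded to C8, which also carries a methyl group and an amino group. C1-C2 breaks and C1-C8 forms. C2-C7 rises to a double bond and C8-C7 drops to a single bond. The reacting atoms C1, C2, C7 and C8 form a ring of four atoms at the transition state.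

What would one expect without a computer? The forecaster reasoned that the migrating carbon must be partly bonded to both ends of the three-carbon unit at once, so the shift should be difficult. It thought that the amino group could support positive character at C8 and that the carbonyl group could take up electron density, which should soften the climb. The forecaster judged that the product would offer no pull. It expected both partial bonds to be long, with the forming bond expected to be the longer one.

Now the geometry. The saddle point shows lengths of 2.20 Å for C1-C8 and 1.97 Å for C1-C2 at the transition state. On the forming bond: the forecast of 2.25 Å for C1-C8 was 0.05 Å too long, which counts as a hit. On the breaking bond: the forecast of 2.05 Å for C1-C2 was 0.08 Å too long, which counts as a hit.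

Next the bond orders. On how far each bond has changed: C1-C8 has made 34% of its change in bond order, and C1-C2 has made 52% of its change in bond order.

Then the energies. The calculation gives a barrier of 86.9 kcal/mol above the reactant. On that height: the blind forecast of 38.0 kcal/mol for the barrier was 48.9 kcal/mol too low. For the two sides the calculation gives a 20.0 kcal/mol reaction energy. The way back has a 66.8 kcal/mol reverse barrier above the product.

The answer: a barrier of 86.9 kcal/mol above the reactant at B3LYP-D3/TZVP; a reaction energy of 20.0 kcal/mol at B3LYP-D3/TZVP.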